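Look at the reactant with me, `O[N:1]1C[CH:3]1[NH2:5]`, and read it as drawn. You see a three-membered ring made of a nitrogen and two carbons. The ring nitrogen N1 carries a hydroxyl group. The ring carbon C3 carries the hydrogen H3 and the amino nitrogen N5. Between N1 and C3, on the other side of the ring, sits an unlabelled methylene carbon.

Now the product, `O[NH:1]C[C-:3]=[NH2+:5]`. What has happened? The ring is open: C3-N1 breaks. The hydrogen has changed its place: C3-H3 breaks and N1-H3 forms. C3 is left with a formal negative charge, N5 takes a formal positive charge, and C3-N5, drawn single in the reactant, rises to a double bond. The hydroxyl group stays on N1, and the methylene carbon still links N1 to C3.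

Which atoms form the ring at the saddle point? N1, C3 and H3, three atoms, while C3-N5 lies outside it.

The geometries of the saddle point and of the minima on both sides were optimised at B3LYP-D3(BJ)/def2-SVP. Here you need a convention: energies are given in electronic energy at B3LYP-D3(BJ)/def2-SVP in the gas phase, unless something else is named, and a barrier is counted from the minimum at the reactant end of the path.

How high is the barrier, and where does the product end lie? At the geometry's own level the climb comes out as a 48.5 kcal/mol barrier in electronic energy above the minimum at the reactant end of the path at B3LYP-D3(BJ)/def2-SVP in the gas phase. For the step as a whole you get a reaction energy in electronic energy between the minima at the two ends of the path at B3LYP-D3(BJ)/def2-SVP in the gas phase that comes to 20.1 kcal/mol.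

What does the next level say? You find a 54.4 kcal/mol barrier in electronic energy above the minimum at the reactant end of the path at M06-2X/def2-TZVP//B3LYP-D3(BJ)/def2-SVP in the gas phase. As for the shift, set against B3LYP-D3(BJ)/def2-SVP, M06-2X/def2-TZVP//B3LYP-D3(BJ)/def2-SVP raises the barrier, counted from the minimum at the reactant end of the path, by 5.8 kcal/mol, both in electronic energy in the gas phase. With it comes a reaction energy in electronic energy between the minima at the two ends of the path at M06-2X/def2-TZVP//B3LYP-D3(BJ)/def2-SVP in the gas phase that comes to 23.0 kcal/mol.

And the third level? Here the calculation gives a 52.0 kcal/mol barrier in electronic energy above the minimum at the reactant end of the path at ωB97M-V/def2-TZVP//B3LYP-D3(BJ)/def2-SVP in the gas phase. Beside it stands a reaction energy in electronic energy between the minima at the two ends of the path at ωB97M-V/def2-TZVP//B3LYP-D3(BJ)/def2-SVP in the gas phase that comes to 19.9 kcal/mol. As for its shift, set against B3LYP-D3(BJ)/def2-SVP, ωB97M-V/def2-TZVP//B3LYP-D3(BJ)/def2-SVP raises the barrier, counted from the minimum at the reactant end of the path, by 3.5 kcal/mol, both in electronic energy in the gas phase.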